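`CC(=O)OCc1cc(C)[n:3][c:9]([N:6]=[N+:4]=[N-:5])c1`

Let us start with what stands on the board. The azide group sits on C9 of a pyridine ring, and C9 is bonded to the ring nitrogen N3. On the other side of N3 is a carbon that carries a methyl group, and the acetoxymethyl group sits on the ring carbon across from N3. The step as drawn is `CC(=O)OCc1cc(C)[n:3][c:9]([N:6]=[N+:4]=[N-:5])c1>>CC(=O)OCc1cc(C)[n:3]2[c:9](c1)[n:6][n:4][n:5]2`. As drawn, from left to right, this step is an azide-tetrazole ring closure. The drawn new bond is N3-N5, which joins the end of the azide to the ring nitrogen. The product carries a five-membered ring fused to the six-membered one.

From the structures one would expect a passage with no high-energy intermediate on the way. The forecaster reasoned that rotation about C9-N6 brings the azide toward N3 and that this cost is folded into the barrier. The forecaster expected the new ring to bring stabilisation and the open azide to give up its conjugation. It judged that the methyl group next to N3 would press against N5 and eat part of that gain. The balance should still lean to the closed form.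

Before we write a number on the board, unless the sentence names something else, read every energy as electronic energy at ωB97M-V/def2-TZVP on geometries from B3LYP-D3(BJ)/def2-SVP in the gas phase and every barrier as measured from the reactant at its lowest located minimum. The calculation gives a 19.3 kcal/mol barrier at ωB97M-V/def2-TZVP//B3LYP-D3(BJ)/def2-SVP in the gas phase, in electronic energy, above the reactant at its lowest located minimum. As for the height of this climb, the blind forecast of 22.0 kcal/mol for the barrier in electronic energy above the reactant at its lowest located minimum at ωB97M-V/def2-TZVP//B3LYP-D3(BJ)/def2-SVP in the gas phase turned out 2.7 kcal/mol too high.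

Now we walk through the kinds of energy. With the zero-point term in place, we have a 19.0 kcal/mol barrier at ωB97M-V/def2-TZVP//B3LYP-D3(BJ)/def2-SVP in the gas phase, in electronic energy with zero-point energy, above the reactant at its lowest located minimum. The enthalpy of activation is the heat content of the saddle point minus that of the reactant, with zero-point and thermal motion counted in. For that quantity we write an 18.3 kcal/mol barrier at ωB97M-V/def2-TZVP//B3LYP-D3(BJ)/def2-SVP in the gas phase, in enthalpy, above the reactant at its lowest located minimum. Going from electronic energy to enthalpy at B3LYP-D3(BJ)/def2-SVP in the gas phase moves the barrier, counted from the reactant at its lowest located minimum, by 1.0 kcal/mol: the two values count as about the same. Free energy brings a 20.3 kcal/mol barrier at ωB97M-V/def2-TZVP//B3LYP-D3(BJ)/def2-SVP in the gas phase, in free energy (harmonic, 1 atm), above the reactant at its lowest located minimum. Treating the low modes differently, we arrive at a 19.7 kcal/mol barrier at ωB97M-V/def2-TZVP//B3LYP-D3(BJ)/def2-SVP in the gas phase, in free energy (low modes after Grimme, 1 atm), above the reactant at its lowest located minimum. The standard state is the next thing to vary, and here we find a 20.3 kcal/mol barrier at ωB97M-V/def2-TZVP//B3LYP-D3(BJ)/def2-SVP in the gas phase, in free energy (harmonic, 1 M), above the reactant at its lowest located minimum. With both changes in place, the computed value is a 19.7 kcal/mol barrier at ωB97M-V/def2-TZVP//B3LYP-D3(BJ)/def2-SVP in the gas phase, in free energy (low modes after Grimme, 1 M), above the reactant at its lowest located minimum.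

From where do we count? The minimum at the reactant end of the path is a starting point of its own, and from it we read a 19.3 kcal/mol barrier at ωB97M-V/def2-TZVP//B3LYP-D3(BJ)/def2-SVP in the gas phase, in electronic energy, above the minimum at the reactant end of the path.

Now to where the step leads. The step has a reaction energy of -6.5 kcal/mol at ωB97M-V/def2-TZVP//B3LYP-D3(BJ)/def2-SVP in the gas phase, in electronic energy, between the minima at the two ends of the path. The calculation shows a reaction energy of -6.5 kcal/mol at ωB97M-V/def2-TZVP//B3LYP-D3(BJ)/def2-SVP in the gas phase, in electronic energy, between the reactant and the product, each at its lowest located minimum. We also record a reaction energy of -1.3 kcal/mol at B3LYP-D3(BJ)/def2-SVP in the gas phase, in electronic energy, between the minima at the two ends of the path. The blind forecast of -2.0 kcal/mol for the reaction energy in electronic energy between the reactant and the product, each at its lowest located minimum at ωB97M-V/def2-TZVP//B3LYP-D3(BJ)/def2-SVP in the gas phase turned out 4.5 kcal/mol too high.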